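Two bonds have to be made in `C[C:5]#[N+:7][O-:8].CC(C)N(C)[C:9]#[N:4]>>CC(C)N(C)[c:9]1[o:8][n:7][c:5](C)[n:4]1`: C5-N4 and O8-C9. As drawn, from left to right, this step is a 1,3-dipolar cycloaddition of a nitrile oxide to a cyano group. The left side holds two molecules. One is `C[C:5]#[N+:7][O-:8]`, acetonitrile oxide, a linear dipole in which C5 is triply bonded to N7 and N7 is singly bonded to O8; N7 bears the formal positive charge and O8 the formal negative charge, and C5 carries a methyl group. The other is `CC(C)N(C)[C:9]#[N:4]`, a cyanamide, in which C9 is triply bonded to N4 and carries an amine nitrogen with a methyl group and an isopropyl group. The right side holds one neutral molecule, `C[c:5]1[n:7][o:8][c:9](N(C)C(C)C)[n:4]1`, an oxadiazole whose ring of five atoms runs C9, O8, N7, C5, N4. The new bond C5-N4 joins the carbon end of the dipole to the nitrogen of the cyano group, and the new bond O8-C9 joins the oxygen end of the dipole to the cyano carbon. In a Kekulé drawing of the ring, C5-N7 drops to a double bond, and N4-C9 also drops to a double bond. No bond is drawn as broken outright. Both formal charges are gone on the right. The class is one in which two molecules become one; each reaction energy is the difference between the separate, relaxed molecules of the two sides: what the product side has, less what the reactant side has; everything here is at B3LYP-D3(BJ)/def2-SVP in the gas phase, the geometries and harmonic frequencies too. This step's reaction energy is -63.5 kcal/mol in electronic energy and -59.0 kcal/mol with zero-point energy: a correction of +4.5 kcal/mol. Zero-point energy is what vibrations hold even at absolute zero; two molecules end as one, so free motion has turned into further vibrations, and the product side holds more zero-point energy. Over 22,029 computed steps of every class in which two molecules become one (up to 28 non-hydrogen atoms), the median correction is +4.5 kcal/mol, four in five from +3.4 kcal/mol to +5.6 kcal/mol; without a class to go by, the estimate is the electronic reaction energy plus 4.5 kcal/mol, give or take 1.1 kcal/mol. That margin comes from the classes counted, most of them cycloadditions, and holds less often outside them. In this class by itself 66 steps are counted: a median correction of +4.1 kcal/mol, with four in five from +3.7 kcal/mol to +5.3 kcal/mol; the step told here stands inside that range. With the class known, add 4.1 kcal/mol to a further step's electronic reaction energy to get the one with zero-point energy, with a margin of 1.2 kcal/mol (how far that range reaches from its median); a margin here is on the correction alone, not on the reaction energy's own accuracy. On this step the rule by the count of molecules gives -59.0 kcal/mol, which is the computed value to the tenth. The class's rule on this step: -63.5 kcal/mol plus 4.1 kcal/mol gives -59.4 kcal/mol, 0.4 kcal/mol from the computed -59.0 kcal/mol, inside the class's margin of 1.2 kcal/mol; of the two the rule by the count of molecules lands nearer.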